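Notes to self on this one. What the forecaster could see: the structures, the bonds that change, the level, the medium and what was asked. What it could not see: any number from the calculation. It worked from the drawing alone, so these notes start there too.

The step as drawn: `c1coc([C:8](COC/[CH:1]=[CH:5]/[CH:7]=[CH2:2])=[CH2:3])n1>>c1coc([C@@:8]23COC[C@H:1]2[CH:5]=[CH:7][CH2:2][CH2:3]3)n1`.

As drawn, from left to right, this step is an intramolecular Diels-Alder reaction.

Reading the structures first. In the reactant, C1, C5, C7 and C2 make a conjugated chain of four carbons, with double bonds at C5-C1 and C2-C7. C2 is a methylene end, and C1 carries the tether. The other double bond is C3-C8, with C3 as a methylene end and C8 bearing the oxazole ring. The tether runs from C8 through a methylene, an oxygen and a second methylene to C1.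

Two bonds form, C2-C3 and C1-C8. C2-C7, C5-C1 and C3-C8 each drop to a single bond, and C7-C5 rises to a double bond. The product has a six-membered carbocycle fused to a five-membered ring that holds the oxygen. The path in question has a trans ring fusion at the transition state.

The forecaster reasoned that the trans fusion would set the forming five-membered ring against the forming six-membered ring, and that this should push the barrier up. The forecaster judged the oxazole ring to be only a weak activator of C3-C8. The forecaster argued that an unactivated terminal diene with such a partner should sit clearly above a simple parent case, and it guessed its barrier from there.

For the lengths, the oxazole ring was expected to polarize C3-C8 somewhat and to make C3 the end that prefers to bond first. With C2 and C3 both methylene ends, C2-C3 should be the more advanced bond. The forecaster expected C1-C8 to lag, since C8 would end up as a quaternary centre and C1 would be the substituted diene end. The short tether might pull those two atoms together, but the forecaster thought it could not cancel that penalty. The forecaster concluded that C2-C3 should be the shorter of the two at the saddle point, and it guessed a length for each. The forecaster also concluded that both bonds would stand roughly midway, and that the transition state should be central.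

Now the calculation. Unless something else is named, an energy here is an electronic energy at ωB97M-V/def2-TZVP on geometries from B3LYP-D3(BJ)/def2-SVP in the gas phase, and a barrier is counted from the minimum at the reactant end of the path. The climb comes out as a barrier in electronic energy above the minimum at the reactant end of the path at ωB97M-V/def2-TZVP//B3LYP-D3(BJ)/def2-SVP in the gas phase that comes to 23.3 kcal/mol. The blind forecast of 30.0 kcal/mol for the barrier in electronic energy above the minimum at the reactant end of the path at ωB97M-V/def2-TZVP//B3LYP-D3(BJ)/def2-SVP in the gas phase was 6.7 kcal/mol too high. The step as a whole carries a -34.3 kcal/mol reaction energy in electronic energy between the minima at the two ends of the path at ωB97M-V/def2-TZVP//B3LYP-D3(BJ)/def2-SVP in the gas phase. The path runs in one stage. The saddle point has a single imaginary frequency of 432i cm-1. C2-C3 makes up 71% of the stretching of the two forming bonds in the imaginary mode, and C1-C8 makes up 29% of the stretching of the two forming bonds in the imaginary mode.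

On to the geometry of that saddle point, which has a C2-C3 distance of 2.22 Å at the transition state. The forecast of 2.20 Å for C2-C3 was 0.02 Å too short, which counts as a hit. The other forming bond comes in with a C1-C8 distance of 2.32 Å. The forecast of 2.40 Å for C1-C8 was 0.08 Å too long, which counts as a hit. The closed rings then have a C2-C3 distance of 1.54 Å at the product end of the path and a C1-C8 distance of 1.54 Å.

Next the bond orders, with the convention stated once: charges are IAO charges and bond orders are Wiberg bond orders in the IAO basis, at B3LYP-D3(BJ)/def2-SVP. The forming bonds show a bond order of 0.40 for C2-C3 at the transition state and a bond order of 0.25 for C1-C8. Beside them stand a bond order of 1.51 for C2-C7, a bond order of 1.51 for C5-C1 and a bond order of 1.46 for C3-C8. The middle bond of the chain has a bond order of 1.36 for C7-C5.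

How far along is the path at the saddle point? C2-C3 has made 39% of its change in bond order, and C1-C8 has made 25% of its change in bond order. On average the two forming bonds stand at 32% of their change in bond order. The pair has a synchronicity of 0.79 at the transition state. The blind forecast that the transition state would be central does not hold: the transition state is early.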